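`c1c(-n2[n:8][c:4](-[c:9]3[cH:5]ccc[c:2]3[O:7]C)[c:3]3c2ncc[cH:1]3)cc(c(OC)c1OC)OC`

The part that moves is the methoxy-bearing six-membered ring on C9, which swings about C9-C4 against the five-membered ring that holds C4. Here is the molecule: `c1c(-n2[n:8][c:4](-[c:9]3[cH:5]ccc[c:2]3[O:7]C)[c:3]3c2ncc[cH:1]3)cc(c(OC)c1OC)OC`. The step is the passage of two joined aromatic rings through a common plane. That five-membered ring is fused through C3 to a six-membered ring carrying a nitrogen, and its other nitrogen, bonded to N8, holds the trimethoxyphenyl ring far from the moving part. Both geometries and energies were taken from OrbMol v2, a neural network potential. Next to the axis, C5 bears a hydrogen, C2 bears a methoxy group, N8 is bare and C3 belongs to a fused ring. At the top of the barrier C2 faces N8 and C5 faces C3. A second flat form, C2 beside C3, was left out.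

The forecaster looked at C4 and saw that its neighbours differed: N8 carried only a lone pair, while the fusion carbon C3 led on to the peri hydrogen H1. The forecaster judged this flat form the easier one, with the methoxy-bearing side facing the edge without a hydrogen. The cost was reckoned in H5 pressing on H1, softened by the wide exterior angles of a five-membered ring, and in O7 nearing N8 with their lone pairs repelling, the methyl group already turned away. Splaying of the angles at C4 and C9 was expected to relieve part of this, and regained conjugation between the rings to offset some more, though the electron-poor fused ring kept that gain modest. The forecaster therefore settled on a minimum twisted beyond an unsubstituted aryl analogue yet far from perpendicular, with a small barrier set mainly by the oxygen–nitrogen repulsion and the hydrogen contact. The distant trimethoxyphenyl group was given almost no part.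

Now, how did the energy come out? The zero is the first minimum, in gas-phase electronic energy, unless noted. The turn costs a climb of 3.7 kcal/mol in electronic energy to the saddle point, and the same passage carries a free energy barrier of 4.5 kcal/mol at 298 K (low modes treated after Grimme). The path began from one starting conformer. On the barrier in electronic energy the forecaster gave 3.5 kcal/mol, which is 0.2 kcal/mol too low. Both ends carry the same bonds and the same drawing. The end minus the start comes to 0.0 kcal/mol in electronic energy, and the two count as level. In free energy at 298 K, end minus start is -0.1 kcal/mol. A note on method before the shapes. The potential mimics ωB97M-V with def2-TZVPD.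

How far does the ring swing? The twist of one ring against the other is about 50° in the starting form, 0° at the top of the barrier and about 50° in the final form. The guess for the twist at the start, 40°, lay about 10° too narrow. The dihedral angle C2-C9-C4-C3 is 180° at the top of the barrier. Which atoms meet along the way? On the edge where C2 faces N8, the closest contact at the top of the barrier is O7···N8 at 2.61 Å. Where C5 passes C3, H5···H1 closes to 1.85 Å at the top of the barrier. What happens at C4 itself? The angle C9-C4-N8 reads 121° at the top of the barrier, against 123° in the starting form and 123° in the final form. At the top of the barrier C9-C4 reads 1.48 Å; it is 1.47 Å in the starting form and 1.47 Å in the final form.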